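Two molecules stand on the reactant side: an amide whose carbonyl carbon carries a methyl group and an amino group, and a terminal alkyne whose inner carbon carries a hydroxyl group. The whole step is `C[C:4](N)=[O:6].O[C:2]#[CH:7]>>C[C:4]1(N)[O:6][C:2](O)=[CH:7]1`. Two bonds form, C4-C7 and O6-C2, and a four-membered ring with one oxygen atom closes.

Partner A is `C[C:4](N)=[O:6]`, which bears C4 and O6, and partner B is `[CH:7]#[C:2]O`, which bears C2 and C7. Where the path begins, the two partners lie side by side in one complex.

Reactant end of the path, transition state, product end: in that order, the labelled atoms' IAO charges, at B3LYP-D3(BJ)/def2-SVP, in e: C4 0.46, 0.49, 0.34; O6 -0.47, -0.35, -0.47; C2 0.17, 0.23, 0.42; C7 -0.39, -0.62, -0.39.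

C7 is the terminal carbon of the alkyne, the one that carries the hydrogen; O6 is the carbonyl oxygen of the amide. C7 is more negative at the transition state than at either end of the path: by 0.23 e than at the reactant end, by 0.23 e than at the product end; O6 is more positive at the transition state than at either end of the path: by 0.12 e than at the reactant end, by 0.12 e than at the product end.

The amide enters the ring through its carbonyl group, the methyl and amino groups staying on C4. For the molecule as a whole, partner A as a whole bears a net charge of +0.39 e at the transition state: it has given up that much negative charge to the other partner.

Bond by bond, the Wiberg order (IAO basis, at B3LYP-D3(BJ)/def2-SVP) at the reactant end of the path, the transition state, the product end: C4-C7 0.00, 0.09, 0.98; O6-C2 0.00, 0.64, 1.09; C4-O6 1.61, 1.32, 0.68; C2-C7 2.70, 2.03, 1.62.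

O6-C2 joins the carbonyl oxygen to the alkyne carbon that bears the hydroxyl group, and C4-C7 joins the carbonyl carbon to the terminal alkyne carbon. Of the bonds that form or break, O6-C2, which forms, has come furthest at the transition state, 58% of its change in bond order, and C4-C7, which forms, least, 9%.

In the mode that belongs to the single imaginary frequency of 370i cm-1 at the transition state, O6-C2 has the largest share of the stretching of the two forming bonds: 53%.

Reactant end of the path, transition state, product end: in that order, the sum of the Wiberg orders of the changing bonds that end at one atom: C7 (C4-C7 and C2-C7): 2.70, 2.12, 2.60, the transition state's the lowest of the three; O6 (O6-C2 and C4-O6): 1.61, 1.96, 1.77, the transition state's the highest of the three.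

Lowest at the transition state, by 0.10 or more against both ends, in 95, neither lowest nor highest by that much in 5, highest in 0: that is how the sum of the orders of an atom's changing bonds stands in every 100 labelled atoms, in the steps computed for this set as this one was, that have two or more such bonds and are more negative at the transition state than at either end of the path; C7 is among the 95 with the lowest sum at the transition state.

For the closure of the ring from the amide and the alkyne, the calculation gives a barrier of 38.8 kcal/mol in electronic energy above the separated molecules at ωB97M-V/def2-TZVP//B3LYP-D3(BJ)/def2-SVP in the gas phase.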